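Starting from the drawing, for later me: `C/[CH:7]=[CH:9]/[CH:1]=[CH2:3].CN(C)C(=O)[C:4]#[C:5]C(F)(F)F>>CN(C)C(=O)[C:4]1=[C:5](C(F)(F)F)[CH2:3][CH:1]=[CH:9][C@@H:7]1C`. C7 carries a methyl group and sits at one end of the open chain, C3 is the bare methylene at the other end, and C1 and C9 are the inner carbons, C1 next to C3 and C9 next to C7. On the other partner, C4 carries the dimethylamide group through its carbonyl carbon, C5 carries the trifluoromethyl group, and a triple bond joins C4 and C5. C3-C5 forms and C7-C4 forms, so two bonds form and the product has a ring of six atoms: C3, C1, C9, C7, C4, C5. C1-C9 rises to a double bond, while C3-C1 and C9-C7 each drop to a single bond. In the ring, C4 and C5 are joined by a double bond.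

The step drawn here, read from left to right, is a Diels-Alder reaction with an alkyne as the dienophile. Turning an acyl group about its bond to the alkyne carbon can give more than one saddle point, and only one of them is given here, so its barrier is not shown to be the lowest; a check of eight reactions of amide, aldehyde, trifluoromethyl ketone and diester alkynes (b3lyp-d3bj with def2-svp, up to five starts each) found two to four, the two lowest about the same in height on six, close on two.

Now the reasoning of a forecaster who had only the structures. The forecaster reasoned that the amide carbonyl and the trifluoromethyl group would both pull electron density from the triple bond. That pull should lower the acceptor orbital of the alkyne. The methyl group should raise the donor orbital of the diene. That match should bring the barrier below that of an unactivated diene and alkyne. The forecaster argued that the linear alkyne must bend substantially on the way up. The forecaster thought the amide a weaker activating group than an ester or ketone. The nitrogen lone pair should donate back into the carbonyl. From that balance the forecaster concluded on a figure for the barrier.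

The forecaster expected a negative reaction energy. Two pi bonds would be traded for two new single bonds. The new double bond should be conjugated with the amide carbonyl. An alkyne should release more energy here than an alkene. The forecaster inferred a figure for that as well.

Now the calculation. Unless something else is named, an energy here is an electronic energy at ωB97M-V/def2-TZVP on geometries from B3LYP-D3(BJ)/def2-SVP in the gas phase and a barrier is counted from the separated molecules. The saddle point carries a 12.1 kcal/mol barrier above the separated molecules, in electronic energy at ωB97M-V/def2-TZVP//B3LYP-D3(BJ)/def2-SVP in the gas phase. The blind forecast of 18.0 kcal/mol for the barrier in electronic energy above the separated molecules at ωB97M-V/def2-TZVP//B3LYP-D3(BJ)/def2-SVP in the gas phase turned out 5.9 kcal/mol too high.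

The other starting point is the complex of the two partners, the minimum at the reactant end of the path. From that complex the calculation has a 15.9 kcal/mol barrier above the complex of the two partners, in electronic energy at ωB97M-V/def2-TZVP//B3LYP-D3(BJ)/def2-SVP in the gas phase. Both numbers belong to one and the same saddle point.

The gap between the two zeros is also on hand at the level that made the geometries. Counted from the complex of the two partners the barrier in electronic energy at B3LYP-D3(BJ)/def2-SVP in the gas phase is 6.5 kcal/mol higher than counted from the separated molecules. Keep basis-set superposition in mind: with a double-zeta basis, partners that sit close use each other's basis functions, so the complex and the saddle point both come out a few kcal/mol too low relative to the separated molecules.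

Next comes the level of theory. Level after level on the same structures (the saddle point and the minima on both sides, from B3LYP-D3(BJ)/def2-SVP), the barrier in electronic energy above the separated molecules in the gas phase reads 5.7 kcal/mol at B3LYP-D3(BJ)/def2-SVP, 17.2 kcal/mol at B3LYP/6-31G(d), 4.6 kcal/mol at PBE0-D3(BJ)/def2-SVP, 7.7 kcal/mol at PBE0-D3(BJ)/def2-TZVP and 12.1 kcal/mol at ωB97M-V/def2-TZVP. Going through the shifts one by one, with B3LYP-D3(BJ)/def2-SVP as the reference, B3LYP/6-31G(d)//B3LYP-D3(BJ)/def2-SVP gives a barrier, counted from the separated molecules, that is 11.5 kcal/mol higher, in electronic energy in the gas phase. Next in line, with B3LYP-D3(BJ)/def2-SVP as the reference, PBE0-D3(BJ)/def2-SVP//B3LYP-D3(BJ)/def2-SVP gives a barrier, counted from the separated molecules, that is 1.1 kcal/mol lower, in electronic energy in the gas phase. And for the third, with B3LYP-D3(BJ)/def2-SVP as the reference, PBE0-D3(BJ)/def2-TZVP//B3LYP-D3(BJ)/def2-SVP gives a barrier, counted from the separated molecules, that is 2.0 kcal/mol higher, in electronic energy in the gas phase.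

That leaves where the step leads. The step shows a reaction energy of -69.8 kcal/mol between the separate, relaxed molecules of the two sides, in electronic energy at ωB97M-V/def2-TZVP//B3LYP-D3(BJ)/def2-SVP in the gas phase. The blind forecast of -50.0 kcal/mol for the reaction energy in electronic energy between the separate, relaxed molecules of the two sides at ωB97M-V/def2-TZVP//B3LYP-D3(BJ)/def2-SVP in the gas phase turned out 19.8 kcal/mol too high. The path shows a reaction energy of -65.9 kcal/mol between the minima at the two ends of the path, in electronic energy at ωB97M-V/def2-TZVP//B3LYP-D3(BJ)/def2-SVP in the gas phase. The geometries' own level shows a reaction energy of -64.0 kcal/mol between the minima at the two ends of the path, in electronic energy at B3LYP-D3(BJ)/def2-SVP in the gas phase.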